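The same two molecules stand at the start of all four paths: the diene `CC(=O)O/[CH:2]=[CH:1]/[CH:7]=[CH2:8]` and the aldehyde `FC[CH:6]=[O:9]`. The diene ends in C2, which bears the ester oxygen, and in the methylene carbon C8. The carbonyl group of the aldehyde offers C6, which bears the fluoromethyl group, and O9. Each end of the diene must find an end of the carbonyl group, and a ring of six atoms closes.

That can happen in two ways. In the ortho pairing, as in `CC(=O)O/[CH:2]=[CH:1]/[CH:7]=[CH2:8].FC[CH:6]=[O:9]>>CC(=O)O[C@@H:2]1[CH:1]=[CH:7][CH2:8][O:9][C@H:6]1CF`, C2-C6 and C8-O9 form. C2 then stands beside C6, and the ring oxygen O9 is bonded to C8. In the meta pairing, as in `CC(=O)O/[CH:2]=[CH:1]/[CH:7]=[CH2:8].FC[CH:6]=[O:9]>>CC(=O)O[C@@H:2]1[CH:1]=[CH:7][CH2:8][C@@H:6](CF)[O:9]1`, C8-C6 and C2-O9 form, and C2 ends up bonded to both the ester oxygen and the ring oxygen. In either pairing C6-O9 drops to a single bond, C2-C1 and C7-C8 drop to single bonds, and C1-C7 rises to a double bond.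

Each pairing comes under two names, exo and endo, with the same bonds made. The exo ortho path leads to `CC(=O)O[C@@H:2]1[CH:1]=[CH:7][CH2:8][O:9][C@H:6]1CF`, the exo meta path to `CC(=O)O[C@@H:2]1[CH:1]=[CH:7][CH2:8][C@@H:6](CF)[O:9]1`, the endo meta path to `CC(=O)O[C@@H:2]1[CH:1]=[CH:7][CH2:8][C@H:6](CF)[O:9]1` and the endo ortho path to `CC(=O)O[C@@H:2]1[CH:1]=[CH:7][CH2:8][O:9][C@@H:6]1CF`. With C2 drawn alike, the two products of a pairing differ in the configuration at C6. What do the four transition states look like, how high is each barrier, and what goes with the barrier?

The geometry comes up for answer at the saddle points. At each transition state the reacting atoms form a ring of six atoms. The ortho pairing comes out with C2-C6 at 2.09 Å and C8-O9 at 2.00 Å at the transition state of the exo ortho path and with C2-C6 at 2.10 Å and C8-O9 at 1.97 Å at the transition state of the endo ortho path. The meta pairing comes out with C8-C6 at 2.03 Å and C2-O9 at 2.09 Å at the transition state of the exo meta path and with C8-C6 at 2.01 Å and C2-O9 at 2.10 Å at the transition state of the endo meta path.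

How high are the four barriers? For the energies, here the level is ωB97M-V/def2-TZVP//B3LYP-D3(BJ)/def2-SVP in the gas phase, energies are told in electronic energy and a barrier is measured from the separated molecules, save where something else is named. In rising order of the barrier in electronic energy above the separated molecules at ωB97M-V/def2-TZVP//B3LYP-D3(BJ)/def2-SVP in the gas phase: the endo meta path, 17.3 kcal/mol; the exo meta path, 18.6 kcal/mol; the endo ortho path, 23.5 kcal/mol; the exo ortho path, 24.8 kcal/mol. Within the meta pairing, the barrier in electronic energy above the separated molecules at ωB97M-V/def2-TZVP//B3LYP-D3(BJ)/def2-SVP in the gas phase of the endo meta path lies 1.3 kcal/mol below that of the exo meta path. On the choice between these two names, the endo meta path is favoured over the exo meta path, of the paths computed. Between the two endo paths, the barrier in electronic energy above the separated molecules at ωB97M-V/def2-TZVP//B3LYP-D3(BJ)/def2-SVP in the gas phase of the endo ortho path lies 6.2 kcal/mol above that of the endo meta path.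

How far along its path does each transition state stand? For this question and the next ones, by bond order is meant the Wiberg bond order in the IAO basis, by charge the IAO charge, at B3LYP-D3(BJ)/def2-SVP. The transition state of the exo ortho path is central, and the transition state of the endo ortho path is central. The transition state of the exo meta path is early, and the transition state of the endo meta path is early.

Which of the two new bonds has come further in the meta pairing? At the transition state of the exo meta path, C2-O9 is less advanced than C8-C6. At the transition state of the endo meta path, C8-C6 is further along than C2-O9.

Where does charge gather on the reacting atoms? The ends of the diene appear as C2 with a charge of 0.03 e at the transition state of the exo ortho path and C8 with a charge of -0.13 e. Across the fork they appear as C2 with a charge of 0.19 e at the transition state of the exo meta path and C8 with a charge of -0.30 e. The next atom to read is O9, the carbonyl oxygen. In rising order of the charge on O9 at the transition state: the endo meta path, -0.49 e, and the exo meta path, -0.48 e, about the same; the exo ortho path, -0.44 e, and the endo ortho path, -0.43 e, about the same.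

Does the charge on O9 go along with the barrier here?

Among the four paths, in every pair that differs in both, the lower barrier in electronic energy above the separated molecules at ωB97M-V/def2-TZVP//B3LYP-D3(BJ)/def2-SVP in the gas phase goes with the more negative charge on O9 at the transition state; in two further pairs the barrier differs though that charge does not.

Now the reaction energies. In rising order of the reaction energy in electronic energy between the separate, relaxed molecules of the two sides at ωB97M-V/def2-TZVP//B3LYP-D3(BJ)/def2-SVP in the gas phase: the exo meta path, -35.3 kcal/mol; the endo meta path, -34.2 kcal/mol; the endo ortho path, -29.5 kcal/mol, and the exo ortho path, -28.8 kcal/mol, about the same.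

Does the reaction energy go along with the barrier here?

Among the four paths, in four of the five pairs that differ in both, the lower barrier in electronic energy above the separated molecules at ωB97M-V/def2-TZVP//B3LYP-D3(BJ)/def2-SVP in the gas phase goes with the lower reaction energy between the separate, relaxed molecules of the two sides, in the other one with the higher; in one further pair the barrier differs though the reaction energy does not.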